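On seeing the structures, the forecaster pictured a shift of the hydrazino group from one carbon to its neighbour. The reactant is `CC(C)(NN)C(N)=O`, the product `CC1(C)OC1(N)NN`, and with labels the step is `C[C:7](C)([C:1](N)=[O:3])[NH:8]N>>C[C:7]1(C)[O:3][C:1]1(N)[NH:8]N`. As drawn, C7 carries two methyl groups, the hydrazino nitrogen N8 and the amide carbon C1. C7-N8 breaks, N8-C1 forms, and C7-O3 closes a ring of three atoms made of C7, O3 and C1.

How high would the barrier be? The forecaster reasoned that a nitrogen group leaving a carbon with four substituents would be a costly departure. It reasoned that the two methyl groups should steady some positive character at C7, and that the amide nitrogen could push electron density toward C1. To the forecaster the oxygen that has to close the ring was only a neutral carbonyl oxygen, and the product would lie well above the reactant. With three bonds reorganising in a tight arrangement, the forecaster expected a very large barrier.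

Where on the path would the saddle point lie? The forecaster inferred that a product so high in energy should pull the transition state toward the product side. It pictured N8 still bridging both carbons, and it expected the new bond to C1 to be somewhat shorter than the stretched old bond to C7.

Now to the optimised geometry, where the reacting atoms form a ring of four atoms at the saddle point. The new bond comes with an N8-C1 distance of 1.51 Å at the transition state, beside an N8-C1 distance of 1.44 Å at the product end of the path. On this length, the blind forecast of 1.95 Å for N8-C1 at the transition state came out 0.44 Å too long.

What of the old bond? It starts from a C7-N8 distance of 1.48 Å at the reactant end of the path, and the saddle point has a C7-N8 distance of 2.30 Å at the transition state. The forecast of 2.05 Å for C7-N8 came out 0.25 Å too short.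

The third bond is the one that closes the ring. The calculation places a C7-O3 distance of 2.23 Å, against a C7-O3 distance of 1.46 Å at the product end of the path.

How far has each bond come? A convention is needed here: by bond order is meant the Wiberg bond order in the IAO basis, by charge the IAO charge, at B3LYP-D3(BJ)/def2-SVP. In these terms N8-C1 has covered 81% of the way to its product bond order at the transition state, and C7-N8 has covered 78% of the way to its product bond order. For the ring closure, C7-O3 has covered 28% of the way to its product bond order. As for the sequence, along the path N8-C1 changes before C7-O3, and along the path C7-O3 lags behind C7-N8. Across the set, the three forming and breaking bonds have made 62% of their change in bond order on average at the transition state. Concerning the position of the saddle point, the blind forecast that the transition state would be late holds: the transition state is late.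

Which motion carries the molecule over the top? The saddle point has a single imaginary frequency of 276i cm-1. In that mode C7-O3 makes up 53% of the stretching of the three forming and breaking bonds in the imaginary mode, and C7-N8 makes up 42% of the stretching of the three forming and breaking bonds in the imaginary mode.

What happens to the charges at the two ends of the closing bond? C7 goes from a charge of 0.09 e on C7 at the reactant end of the path to a charge of 0.22 e on C7 at the transition state. O3 goes from a charge of -0.50 e on O3 at the reactant end of the path to a charge of -0.66 e on O3 at the transition state.

The energies remain, and they need their convention: what follows is electronic energy at ωB97M-V/def2-TZVP on geometries from B3LYP-D3(BJ)/def2-SVP in the gas phase wherever nothing else is named, with each barrier counted from the minimum at the reactant end of the path. The product side comes out with a 32.1 kcal/mol reaction energy in electronic energy between the minima at the two ends of the path at ωB97M-V/def2-TZVP//B3LYP-D3(BJ)/def2-SVP in the gas phase. Two other functionals were tried on the same geometries. One yields a barrier of 75.4 kcal/mol in electronic energy above the minimum at the reactant end of the path at B3LYP-D3(BJ)/def2-SVP in the gas phase. Another yields a barrier of 80.6 kcal/mol in electronic energy above the minimum at the reactant end of the path at M06-2X/def2-TZVP//B3LYP-D3(BJ)/def2-SVP in the gas phase. The reference level ends the list with a barrier of 78.1 kcal/mol in electronic energy above the minimum at the reactant end of the path at ωB97M-V/def2-TZVP//B3LYP-D3(BJ)/def2-SVP in the gas phase. The blind forecast of 55.0 kcal/mol for the barrier in electronic energy above the minimum at the reactant end of the path at ωB97M-V/def2-TZVP//B3LYP-D3(BJ)/def2-SVP in the gas phase came out 23.1 kcal/mol too low.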